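`C[B:1](C)[C@H:5]1[CH:9]=[CH:3][CH:2]=[C:4]1c1ccc(Br)cc1>>C[B:1](C)[C@@H:9]1[CH:5]=[C:4](c2ccc(Br)cc2)[CH:2]=[CH:3]1`

`C[B:1](C)[C@H:5]1[CH:9]=[CH:3][CH:2]=[C:4]1C1CC1>>C[B:1](C)[C@@H:9]1[CH:5]=[C:4](C2CC2)[CH:2]=[CH:3]1`

The pair shown is made of two reactions of a single class: from left to right as drawn, a [1,5]-sigmatropic shift of a boryl group around a cyclopentadiene ring each time.

Both reactions share one frame: a five-membered carbon ring with two double bonds, a dimethylboryl group and one further substituent. In the 4-bromophenyl member and in the cyclopropyl member alike, the left-hand side has the boron atom B1 on C5, the saturated ring carbon, and the ring runs on from C5 through C9, C3 and C2 to C4, which is bonded to C5. Each right-hand side is an isomer of its left-hand side, and C9 is the saturated ring carbon there. B1-C9 forms and B1-C5 breaks. In the ring, C9-C3 drops to a single bond and C2-C4 drops to a single bond, while C5-C4 rises to a double bond and C3-C2 rises to a double bond. The one group that is changed stands on C4: a 4-bromophenyl ring in the 4-bromophenyl member, a cyclopropyl ring in the cyclopropyl member. On the left-hand side this group sits on the ring carbon next to C5, the carbon that bears boron. On the right-hand side it sits on C4 with C5 between it and C9, the carbon that bears boron. C4 is a double-bond carbon on both sides, with C2 as its partner on the left-hand side and C5 on the right-hand side.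

Neither the kind of energy nor the medium changes: each number is an electronic reaction energy in the gas phase; a difference of 1.0 kcal/mol or less is too close to call; above that, the lower reaction energy is the more negative or less positive one; either member's reaction energy is a difference between the reactant and the product, each at its lowest located minimum: right-hand side less left-hand side; at neither level is a structure relaxed again: reactants and products stand as optimised at B3LYP-D3(BJ)/def2-SVP.

The 4-bromophenyl member has a reaction energy of 2.4 kcal/mol at B3LYP-D3(BJ)/def2-SVP, the cyclopropyl member one of 1.1 kcal/mol, so that the cyclopropyl member lies 1.3 kcal/mol lower.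

Taken at ωB97M-V/def2-TZVP, the reaction energy is 1.5 kcal/mol in the 4-bromophenyl member's case and 0.7 kcal/mol in the cyclopropyl member's: a difference of 0.8 kcal/mol, too close to call.

The cyclopropyl member's reaction energy less the 4-bromophenyl member's equals the energy of an exchange on paper, in which the cyclopropyl member's reaction runs forwards and the 4-bromophenyl member's backwards.

On going from B3LYP-D3(BJ)/def2-SVP to ωB97M-V/def2-TZVP the reaction energy of the 4-bromophenyl member shifts by -0.9 kcal/mol, the one of the cyclopropyl member by -0.4 kcal/mol; the difference was -1.3 kcal/mol and becomes -0.8 kcal/mol: a change of 0.5 kcal/mol.

For 71 pairs from 53 reactions of the class, this change of level shifts a reaction energy by 0.9 kcal/mol and the difference within a pair by 0.6 kcal/mol, median sizes; in eight pairs out of ten the difference changes by at most 1.0 kcal/mol; for the 49 pairs that can be ranked at B3LYP-D3(BJ)/def2-SVP, the ranking at ωB97M-V/def2-TZVP is the same in 31, reversed in none and too close to call in 18; this pair is part of that count.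

For a pair of the class that was not counted, the difference at B3LYP-D3(BJ)/def2-SVP serves as the estimate at ωB97M-V/def2-TZVP, to within 1.0 kcal/mol eight times out of ten; in 31 of the 49 ranked pairs the lower member stays the same; single reaction energies are shifted more, but less than twice as much: 0.9 kcal/mol against 0.6 kcal/mol in the median; agreement between the two settings is counted; the accuracy of either level is a separate matter.

For this pair the rule is off by 0.5 kcal/mol, a miss within the 1.0 kcal/mol that covers eight pairs in ten; the cyclopropyl member lies lower at B3LYP-D3(BJ)/def2-SVP, while at ωB97M-V/def2-TZVP no lower member can be named.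

How often such an estimate holds was counted on some computed cases of the class; for further cases it may hold less often.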